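In `c1(c(cccn1)[CH:7]=[O:11])-c1ccccc1.[C:5]([OH:2])([C@@H]1CCC[N:3]1/[CH:9]=[CH:1]/C)=O>>c1c(cccc1)-c1ncccc1[C@@H:7]([OH:11])[C@@H:1](/[CH:9]=[N+:3]1/[C@@H](CCC1)[C:5](=O)[O-:2])C`, three bonds have to change: C7-C1 forms, O11-H2 forms and H2-O2 breaks. In kind, the step is an addition of a proline enamine to an aldehyde. In the reactants H2 stands on O2 of the carboxylic acid group of the proline unit, and O11 is the aldehyde oxygen on C7. In the product the former H2 stands on O11, N3 carries a positive formal charge and O2 a negative one. Between these two drawings C9-C1 turns into a single bond, N3-C9 becomes a double bond and O11-C7 becomes a single bond. Two questions are open. How high is the barrier to this step? And which number deserves that name, given that one saddle point can be quoted with several energies, all of them correct?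

For this discussion, barriers count from the separate molecules, in gas-phase electronic energy, unless noted. The source of both energies and geometries is the neural network potential OrbMol v2. The calculation gives the step a barrier of 5.3 kcal/mol, in electronic energy, above the isolated molecules. The barrier is that of one starting conformer.

What changes when the kind of energy changes? The treatment of low modes after Grimme assigns each vibration an entropy between that of a harmonic oscillator and that of a free rotor, closer to the rotor the softer the vibration, while zero-point energy and enthalpy stay harmonic. With that treatment this step has a barrier of 20.6 kcal/mol, in free energy (1 atm, 298 K, low modes treated after Grimme), above the separate molecules. Free energy in place of electronic energy lifts the barrier from the separated molecules by 15.3 kcal/mol.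

From where is the barrier counted? The same saddle point can be referred to a second zero, with the two partners lying together. The calculation then reports a barrier of 16.1 kcal/mol, in electronic energy, above the complex of the two partners. Counting from the complex of the two partners instead of the isolated molecules adds 10.8 kcal/mol to the electronic barrier. In free energy, that zero yields a barrier of 16.9 kcal/mol, in free energy, above the complex of both partners.

What remains is the product. The step has a 2.4 kcal/mol reaction energy, in electronic energy, between the minima at either end (the zero here is the complex, not the separate molecules). The potential was fitted to ωB97M-V/def2-TZVPD. A correction fitted to DFT on steps of this kind lowered the energy of the saddle point by three tenths of a kcal/mol. Zero-point energy is missing from the electronic energies, and a hydrogen moves in this step.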